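Take the drawing before any energy, class: `CC(=O)O/[C:2]([CH:9]=[CH2:6])=[CH:3]/[CH:5]=[C:1]=O>>CC(=O)O[C:2]1=[CH:9][CH2:6][C:1](=O)[CH:5]=[CH:3]1`. What sits on the reacting atoms? C2 carries the acetoxy group, joined through its ester oxygen, and it also carries a vinyl unit, with C9 doubly bonded to the methylene end C6. C2 is doubly bonded to C3, a carbon with one hydrogen. C3 is singly bonded to C5, which also has one hydrogen, and C5 is doubly bonded to C1. C1 has a double bond to oxygen as well, so the chain ends in a ketene group. You can also read the drawn double bond between C2 and C3 closely: C9 and C5 stand on one side of it.

Now walk along the carbons: C6, C9, C2, C3, C5, C1. Which atoms are the two ends? C6 and C1. What happens when you join them? C1-C6 forms, and the open chain becomes `CC(=O)OC1=CCC(=O)C=C1`. That product is a six-membered ring with a ketone carbonyl, and it still has its acetoxy group.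

How many bonds break? None. One bond forms, and the double bonds shift around the chain. Follow them from the methylene end. C9-C6 drops to a single bond, and C2-C9 rises to a double bond. C3-C2 drops to a single bond, and C5-C3 rises to a double bond. C1-C5 drops to a single bond, and C1 keeps its oxygen as the carbonyl. In the product, C6 is a ring methylene between C9 and C1, and the acetoxy group stands on C2, as it did in the open chain. None of the bonds within that group changes as drawn.

So how high is the climb to close this ring?

No structure was relaxed in a solvent: each number there rests on single points at the gas-phase geometries and is set against the gas phase; energies are electronic, at B3LYP-D3(BJ)/def2-SVP, the barrier counted from the minimum at the reactant end of the path; 0.5 kcal/mol or less counts as about the same. The ring closure has a barrier of 7.9 kcal/mol in the gas phase. In acetonitrile the conductor-like model leaves the barrier unchanged to the tenth of a kcal/mol and SMD lowers it by 0.3 kcal/mol: both count as about the same as in the gas phase. In toluene the conductor-like model leaves the barrier unchanged to the tenth of a kcal/mol and SMD lowers it by 0.3 kcal/mol: both count as about the same as in the gas phase. Between the two solvents in the conductor-like model the barrier differs by 0.0 kcal/mol, which counts as about the same. The charges are IAO charges. The labelled atoms are the chain carbons C1, C2, C3, C5, C6 and C9 as drawn, and at them C1-C6 forms, C1-C5, C3-C2 and C9-C6 drop to single bonds, and C5-C3 and C2-C9 rise to double bonds. The labelled atoms bear 0.16 e less charge, whatever its sign, at the transition state than at the reactant end of the path. Take 100 steps computed alike whose labelled atoms bear over 0.10 e less charge, signs aside, at the transition state: acetonitrile in the conductor-like model lowers the barrier in 31 of them, leaves it about the same in 36 and raises it in 33; this step is among the 36 with about the same barrier; in SMD acetonitrile leaves this step's barrier about the same.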